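`O=C[C:7](CCC/[CH:3]=[CH:2]/[CH:1]=[CH2:9])=[CH2:8]`

How much does the barrier of this ring closure depend on the level of theory?

Begin with the bonds. C9-C8 and C3-C7 have to form, in the same step. C8-C7 drops to a single bond, C9-C1 drops to a single bond, C2-C3 drops to a single bond, and C1-C2 rises to a double bond. Look at the reactant, `[CH2:9]=[CH:1]/[CH:2]=[CH:3]/CCC[C:7](=[CH2:8])C=O`: C9, C1, C2 and C3 make up the diene, and C7 and C8 carry the other double bond, with the aldehyde group on C7. Three methylene groups link C7 to C3, and they take no part in the bond changes. So the product, `O=C[C@:7]12[CH2:8][CH2:9][CH:1]=[CH:2][C@H:3]1CCC2`, has a five-membered ring sharing its C3-C7 edge with a six-membered ring that runs through C7, C3, C2, C1, C9 and C8.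

The saddle point and the minima on both sides were optimised at B3LYP-D3(BJ)/def2-SVP. Every other level here is a single-point energy on those geometries. That leaves three open questions. What does each of the other levels do to the barrier? How high is the barrier at each level? And how much energy separates the two sides at each level?

What follows is electronic energy at B3LYP-D3(BJ)/def2-SVP in the gas phase wherever nothing else is named, with each barrier counted from the reactant at its lowest located minimum.

Start with the shifts, and with the level that keeps the basis set of the geometry's own level: going from B3LYP-D3(BJ)/def2-SVP to PBE0-D3(BJ)/def2-SVP//B3LYP-D3(BJ)/def2-SVP, in electronic energy in the gas phase, lowers the barrier, counted from the reactant at its lowest located minimum, by 2.2 kcal/mol. Next come three levels that share one functional and differ in basis set. For the first of them, going from B3LYP-D3(BJ)/def2-SVP to M06-2X/6-31G(d)//B3LYP-D3(BJ)/def2-SVP, in electronic energy in the gas phase, raises the barrier, counted from the reactant at its lowest located minimum, by 2.3 kcal/mol. For the second, going from B3LYP-D3(BJ)/def2-SVP to M06-2X/6-311+G(d,p)//B3LYP-D3(BJ)/def2-SVP, in electronic energy in the gas phase, raises the barrier, counted from the reactant at its lowest located minimum, by 4.1 kcal/mol. For the third, going from B3LYP-D3(BJ)/def2-SVP to M06-2X/def2-TZVP//B3LYP-D3(BJ)/def2-SVP, in electronic energy in the gas phase, raises the barrier, counted from the reactant at its lowest located minimum, by 5.4 kcal/mol. Last of all, going from B3LYP-D3(BJ)/def2-SVP to ωB97M-V/def2-TZVP//B3LYP-D3(BJ)/def2-SVP, in electronic energy in the gas phase, raises the barrier, counted from the reactant at its lowest located minimum, by 6.2 kcal/mol.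

Now the barriers themselves, in the same order of levels. The reference is a barrier in electronic energy above the reactant at its lowest located minimum at B3LYP-D3(BJ)/def2-SVP in the gas phase that comes to 19.3 kcal/mol. Beside it stands a barrier in electronic energy above the reactant at its lowest located minimum at PBE0-D3(BJ)/def2-SVP//B3LYP-D3(BJ)/def2-SVP in the gas phase that comes to 17.1 kcal/mol. The first of the three levels with a shared functional has a barrier in electronic energy above the reactant at its lowest located minimum at M06-2X/6-31G(d)//B3LYP-D3(BJ)/def2-SVP in the gas phase that comes to 21.6 kcal/mol. The second carries a barrier in electronic energy above the reactant at its lowest located minimum at M06-2X/6-311+G(d,p)//B3LYP-D3(BJ)/def2-SVP in the gas phase that comes to 23.4 kcal/mol. The third carries a barrier in electronic energy above the reactant at its lowest located minimum at M06-2X/def2-TZVP//B3LYP-D3(BJ)/def2-SVP in the gas phase that comes to 24.7 kcal/mol. Closing the row is a barrier in electronic energy above the reactant at its lowest located minimum at ωB97M-V/def2-TZVP//B3LYP-D3(BJ)/def2-SVP in the gas phase that comes to 25.5 kcal/mol.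

What remains is the other end of the step, the product set against the reactant, in the same order again. The reference here is a -31.3 kcal/mol reaction energy in electronic energy between the separate, relaxed molecules of the two sides at B3LYP-D3(BJ)/def2-SVP in the gas phase. Beside it stands a -42.2 kcal/mol reaction energy in electronic energy between the separate, relaxed molecules of the two sides at PBE0-D3(BJ)/def2-SVP//B3LYP-D3(BJ)/def2-SVP in the gas phase. The three levels with a shared functional begin with a -37.5 kcal/mol reaction energy in electronic energy between the separate, relaxed molecules of the two sides at M06-2X/6-31G(d)//B3LYP-D3(BJ)/def2-SVP in the gas phase. The second of them carries a -34.1 kcal/mol reaction energy in electronic energy between the separate, relaxed molecules of the two sides at M06-2X/6-311+G(d,p)//B3LYP-D3(BJ)/def2-SVP in the gas phase. The third carries a -32.1 kcal/mol reaction energy in electronic energy between the separate, relaxed molecules of the two sides at M06-2X/def2-TZVP//B3LYP-D3(BJ)/def2-SVP in the gas phase. Closing the row is a -35.4 kcal/mol reaction energy in electronic energy between the separate, relaxed molecules of the two sides at ωB97M-V/def2-TZVP//B3LYP-D3(BJ)/def2-SVP in the gas phase.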